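`O=c1o[cH:6][cH:2][cH:8][c:5]1F.[CH:3]#[CH:4]`

One group separates the two reactions: C4 of the alkyne carries a hydrogen in `C#C` and a difluoromethyl group in `C#CC(F)F`. Both alkynes meet the same ring, `O=c1o[cH:6][cH:2][cH:8][c:5]1F`, in which C5 bears the fluorine and stands next to the carbonyl carbon, while C6 is bonded to the ring oxygen. The hydrogen member is drawn as `O=c1o[cH:6][cH:2][cH:8][c:5]1F.[CH:3]#[CH:4]>>O=C1O[C@H:6]2[CH:2]=[CH:8][C@:5]1(F)[CH:3]=[CH:4]2` and the difluoromethyl member as `O=c1o[cH:6][cH:2][cH:8][c:5]1F.FC(F)[C:4]#[CH:3]>>O=C1O[C@H:6]2[CH:2]=[CH:8][C@:5]1(F)[CH:3]=[C:4]2C(F)F`. In each, two bonds form, C5-C3 and C6-C4, and the alkyne becomes a bridge across the ring. Within the ring, drawn with alternating double bonds, C8-C2 rises to a double bond, C5-C8 drops to a single bond and C2-C6 drops to a single bond. C3-C4 ends as a double bond in the product. The changed group stands directly on C4, an atom that gains a bond, and C3, its neighbour in the alkyne, gains the other new bond.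

Several questions are open. What does the exchange on C4 do to the barrier? At each transition state, how far has each new bond come? What charge sits on C4? Where does each reaction end?

In what follows, the level is ωB97M-V/def2-TZVP//B3LYP-D3(BJ)/def2-SVP in the gas phase and the energies are given in electronic energy, unless something else is named; a barrier is counted from the separated molecules. Between the two alkynes, from the hydrogen member to the difluoromethyl member the barrier in electronic energy above the separated molecules at ωB97M-V/def2-TZVP//B3LYP-D3(BJ)/def2-SVP in the gas phase goes down by 3.0 kcal/mol, from 21.3 kcal/mol to 18.3 kcal/mol.

For the transition states, bond orders are Wiberg bond orders in the IAO basis and charges are IAO charges, at B3LYP-D3(BJ)/def2-SVP. The bond to ask about now is C6-C4, formed at the carbon that carries the group, and beside it stands C5-C3, formed at the other alkyne carbon. In the hydrogen member, C6-C4 and C5-C3 are about equally far along at the transition state of the hydrogen member. For the difluoromethyl member the calculation finds the same kind of statement: C6-C4 and C5-C3 are about equally far along at the transition state of the difluoromethyl member. As for the place of the saddle point on the path, the transition state is early in both members. Set side by side, the two members are about the same in the share of its change in bond order that C5-C3 has made, the share of its change in bond order that C6-C4 has made, the charge on C5, the charge on C6 and the charge on C3, all at the transition state.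

The atom that bears the group remains to be examined. On this carbon, the charge on C4 at the transition state of the hydrogen member, -0.20 e, is more negative than that at the transition state of the difluoromethyl member, -0.09 e.

Now the end of the path, with the bridged products in place. Here the reaction energy in electronic energy between the separate, relaxed molecules of the two sides at ωB97M-V/def2-TZVP//B3LYP-D3(BJ)/def2-SVP in the gas phase for the hydrogen member, -40.9 kcal/mol, is higher than that for the difluoromethyl member, -45.1 kcal/mol.

Last comes the level that supplied the geometries, where the barrier in electronic energy above the separated molecules at B3LYP-D3(BJ)/def2-SVP in the gas phase for the hydrogen member, 17.4 kcal/mol, is higher than that for the difluoromethyl member, 14.0 kcal/mol.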